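Question: for the step `C1COC(/[CH:2]=[CH:3]/[CH2:4][B:9]2OCCO2)O1>>C1COC([C@@H:2]([CH:3]=[CH2:4])[B:9]2OCCO2)O1`, how high is the barrier and what does its transition state look like?

The forecaster could see the two structures, the bonds that change, the level and the medium, and it could see no number of the calculation. In the reactant, B9 is bonded to C4, the methylene end of a three-carbon chain, and a double bond joins C2 and C3. B9 also carries two oxygen atoms, and with them it closes a five-membered ring. C2 carries a second five-membered ring, attached through the ring carbon that stands between two oxygen atoms. In the product, B9 is bonded to C2, which now holds both rings, and the chain ends in a double bond between C3 and C4. So B9-C2 forms and B9-C4 breaks, while C3-C2 drops to a single bond and C4-C3 rises to a double bond.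

The step drawn here, read from left to right, is a 1,3-borotropic shift of an allylboron compound.

The forecaster pictured boron bridging C2 and C4 at the transition state. It reasoned that the empty p orbital of boron would hold that bridge together by reaching into the pi system. The forecaster reasoned that the lone pairs of the two ring oxygens would donate into the same orbital. It thought this donation would make boron a weaker acceptor, and it expected the weaker bridge to raise the barrier above those of more Lewis-acidic boranes. The forecaster reasoned that the dioxolane ring on C2 would not conjugate with the allyl unit, and that it would not lower the barrier electronically. It argued that boron should bridge both ends of a nearly symmetric allyl fragment. The two partial bonds should then be of comparable length, with B9-C2 slightly shorter than B9-C4. The forecaster concluded that the transition state should be central.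

The calculation takes up the same questions in the same sequence, and the energies come first. The level is PBE0-D3(BJ)/def2-TZVP//B3LYP-D3(BJ)/def2-SVP in the gas phase and the energies are given in free energy (harmonic, 1 M), unless something else is named; a barrier is counted from the reactant at its lowest located minimum. For the step as a whole, the calculation has a reaction energy of 3.1 kcal/mol in free energy (harmonic, 1 M) between the separate, relaxed molecules of the two sides at PBE0-D3(BJ)/def2-TZVP//B3LYP-D3(BJ)/def2-SVP in the gas phase.

How far does a surrounding continuum move the barrier? Going from the gas phase to a conductor-like polarizable continuum model of toluene at B3LYP-D3(BJ)/def2-SVP, in electronic energy, moves the barrier, counted from the reactant at its lowest located minimum, by 0.5 kcal/mol, which counts as about the same. Going from the gas phase to the SMD (solvation model based on density) continuum model of toluene at B3LYP-D3(BJ)/def2-SVP, in electronic energy, raises the barrier, counted from the reactant at its lowest located minimum, by 1.1 kcal/mol. Going from the gas phase to a conductor-like polarizable continuum model of acetonitrile at B3LYP-D3(BJ)/def2-SVP, in electronic energy, moves the barrier, counted from the reactant at its lowest located minimum, by 1.0 kcal/mol, which counts as about the same. Going from the gas phase to the SMD (solvation model based on density) continuum model of acetonitrile at B3LYP-D3(BJ)/def2-SVP, in electronic energy, raises the barrier, counted from the reactant at its lowest located minimum, by 1.6 kcal/mol.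

And how high is the barrier itself? The barrier in free energy (harmonic, 1 M) above the reactant at its lowest located minimum in the gas phase, always with the saddle point and the minima on both sides as optimised at B3LYP-D3(BJ)/def2-SVP, comes to 41.6 kcal/mol at B3LYP-D3(BJ)/def2-SVP, 46.7 kcal/mol at B3LYP/6-31G(d), 37.0 kcal/mol at PBE0-D3(BJ)/def2-SVP, 42.9 kcal/mol at ωB97X-D/6-311+G(d,p) and 40.6 kcal/mol at PBE0-D3(BJ)/def2-TZVP. The blind forecast of 31.0 kcal/mol for the barrier in free energy (harmonic, 1 M) above the reactant at its lowest located minimum at PBE0-D3(BJ)/def2-TZVP//B3LYP-D3(BJ)/def2-SVP in the gas phase came out 9.6 kcal/mol too low.

The next question concerns the two boron-carbon bonds, and each of them has a fixed end on the path. The optimised structures have B9-C4 at 1.57 Å at the reactant end of the path and B9-C2 at 1.58 Å at the product end of the path. Between those ends stands the saddle point, which has B9-C2 at 1.80 Å at the transition state. The forecast of 2.18 Å for B9-C2 came out 0.38 Å too long. The bond that breaks appears there as B9-C4 at 1.90 Å. The forecast of 2.24 Å for B9-C4 came out 0.34 Å too long. Side by side, B9-C2 at the transition state, 1.80 Å, is shorter than B9-C4, 1.90 Å.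

Now the look of the transition state. By bond order is meant the Wiberg bond order in the IAO basis, by charge the IAO charge, at B3LYP-D3(BJ)/def2-SVP. Three atoms change their partners or their neighbours in this step, and the charges come first. Boron carries a charge of 0.50 e on B9 at the reactant end of the path, and the saddle point gives it a charge of 0.49 e on B9 at the transition state. The carbon that loses boron carries a charge of -0.40 e on C4 at the reactant end of the path, and the saddle point gives it a charge of -0.35 e on C4 at the transition state. The carbon that receives boron carries a charge of -0.19 e on C2 at the reactant end of the path, and the saddle point gives it a charge of -0.24 e on C2 at the transition state.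

The bonds come next. Around boron the computed structure has a B9-C2 bond order of 0.53 and a B9-C4 bond order of 0.47. Along the carbon chain it has a C4-C3 bond order of 1.32 and a C3-C2 bond order of 1.22. B9-C2 has covered 56% of the way to its product bond order, and B9-C4 has covered 53% of the way to its product bond order. On average the two forming and breaking bonds stand at 55% of their change in bond order. B9-C2 and B9-C4 are about equally far along at the transition state, with a synchronicity of 0.96 at the transition state. Along the path the bonds change in one stage. The blind forecast that the transition state would be central holds: the saddle point is central.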